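How high is the barrier for this step, and how far does that number differ from one level of theory to another?

Start with the structures, well ahead of any energy: `CO[C:8](=[O:2])[CH-:3][N+:1]#[C:9]c1ccccc1>>CO[c:8]1[o:2][c:9](-c2ccccc2)[n:1][cH:3]1`. On the left, C8 carries the methoxy group and the carbonyl oxygen O2. Next to it stands C3, which bears one hydrogen and the formal negative charge and links C8 to N1. N1 bears the formal positive charge and is joined by a triple bond to C9, and C9 carries the phenyl group. So O2 and C9 are the two ends of a chain that runs O2, C8, C3, N1, C9. On the right, the methoxy group sits on C8, the phenyl group on C9 and the hydrogen on C3, and the product has a five-membered ring with no formal charges drawn.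

The step drawn here, read from left to right, is a ring closure of a C-acyl nitrile ylide to an oxazole.

Set the two sides against each other and C9-O2 forms, the new bond that closes the ring. C8-O2 drops to a single bond, N1-C9 drops to a double bond, and C3-C8 rises to a double bond.

Now the open questions. What does it cost to reach the saddle point of this step? What energy separates the product from the reactant? And how far do these two numbers differ from level to level?

The saddle point and the minima on both sides were optimised at B3LYP-D3(BJ)/def2-SVP, and every other level here is a single point on those structures. The level is B3LYP-D3(BJ)/def2-SVP in the gas phase, the energies are given in electronic energy and a barrier is counted from the reactant at its lowest located minimum, unless something else is named. For the climb to the saddle point, the calculation gives a 6.6 kcal/mol barrier at B3LYP-D3(BJ)/def2-SVP in the gas phase, in electronic energy, above the reactant at its lowest located minimum. The step as a whole comes with a -23.9 kcal/mol reaction energy at B3LYP-D3(BJ)/def2-SVP in the gas phase, in electronic energy, between the reactant and the product, each at its lowest located minimum.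

The first single point brings a 7.5 kcal/mol barrier at B3LYP/def2-SVP//B3LYP-D3(BJ)/def2-SVP in the gas phase, in electronic energy, above the reactant at its lowest located minimum. Beside it stands a -23.2 kcal/mol reaction energy at B3LYP/def2-SVP//B3LYP-D3(BJ)/def2-SVP in the gas phase, in electronic energy, between the reactant and the product, each at its lowest located minimum. Set against B3LYP-D3(BJ)/def2-SVP, B3LYP/def2-SVP//B3LYP-D3(BJ)/def2-SVP moves the barrier, counted from the reactant at its lowest located minimum, by 0.9 kcal/mol: the two values count as about the same; both barriers are in electronic energy in the gas phase.

A different basis set comes next, and this single point returns a 7.0 kcal/mol barrier at B3LYP/6-31G(d)//B3LYP-D3(BJ)/def2-SVP in the gas phase, in electronic energy, above the reactant at its lowest located minimum. Its partner for the whole step is a -24.2 kcal/mol reaction energy at B3LYP/6-31G(d)//B3LYP-D3(BJ)/def2-SVP in the gas phase, in electronic energy, between the reactant and the product, each at its lowest located minimum. Set against B3LYP-D3(BJ)/def2-SVP, B3LYP/6-31G(d)//B3LYP-D3(BJ)/def2-SVP moves the barrier, counted from the reactant at its lowest located minimum, by 0.4 kcal/mol: the two values count as about the same; both barriers are in electronic energy in the gas phase.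

Then comes a different functional on the basis set of the optimisation, with a 6.1 kcal/mol barrier at PBE0-D3(BJ)/def2-SVP//B3LYP-D3(BJ)/def2-SVP in the gas phase, in electronic energy, above the reactant at its lowest located minimum. For the whole step there is a -29.7 kcal/mol reaction energy at PBE0-D3(BJ)/def2-SVP//B3LYP-D3(BJ)/def2-SVP in the gas phase, in electronic energy, between the reactant and the product, each at its lowest located minimum. Set against B3LYP-D3(BJ)/def2-SVP, PBE0-D3(BJ)/def2-SVP//B3LYP-D3(BJ)/def2-SVP moves the barrier, counted from the reactant at its lowest located minimum, by 0.5 kcal/mol: the two values count as about the same; both barriers are in electronic energy in the gas phase.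

The last two levels differ from the optimisation's level in both functional and basis set. One of them yields a 7.8 kcal/mol barrier at M06-2X/6-311+G(d,p)//B3LYP-D3(BJ)/def2-SVP in the gas phase, in electronic energy, above the reactant at its lowest located minimum. With it goes a -29.4 kcal/mol reaction energy at M06-2X/6-311+G(d,p)//B3LYP-D3(BJ)/def2-SVP in the gas phase, in electronic energy, between the reactant and the product, each at its lowest located minimum. Set against B3LYP-D3(BJ)/def2-SVP, M06-2X/6-311+G(d,p)//B3LYP-D3(BJ)/def2-SVP raises the barrier, counted from the reactant at its lowest located minimum, by 1.2 kcal/mol; both barriers are in electronic energy in the gas phase.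

The remaining level yields a 7.7 kcal/mol barrier at ωB97X-D/def2-TZVP//B3LYP-D3(BJ)/def2-SVP in the gas phase, in electronic energy, above the reactant at its lowest located minimum. With it goes a -28.6 kcal/mol reaction energy at ωB97X-D/def2-TZVP//B3LYP-D3(BJ)/def2-SVP in the gas phase, in electronic energy, between the reactant and the product, each at its lowest located minimum. Set against B3LYP-D3(BJ)/def2-SVP, ωB97X-D/def2-TZVP//B3LYP-D3(BJ)/def2-SVP raises the barrier, counted from the reactant at its lowest located minimum, by 1.1 kcal/mol; both barriers are in electronic energy in the gas phase.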